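I start at the reactant end of the path, with two molecules and none of the new bonds. One is `CCOC(=O)[C:7]#[N+:4][S-:5]`. Reading along it, an ethyl ester group sits on C7, C7 is triply bonded to N4, and N4 is bonded to S5; N4 carries a formal plus charge and S5 a formal minus charge. The other is `C[C:9](C)=[CH:6]OC(F)(F)F`. Here C9 bears two methyl groups and is double-bonded to C6, and C6 bears one hydrogen and an oxygen that holds a trifluoromethyl group.

As drawn, the reaction is `CCOC(=O)[C:7]#[N+:4][S-:5].C[C:9](C)=[CH:6]OC(F)(F)F>>CCOC(=O)[C:7]1=[N:4][S:5][C@H:6](OC(F)(F)F)[C:9]1(C)C`.

As drawn, from left to right, this step is a 1,3-dipolar cycloaddition of a nitrile sulfide to an alkene.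

The right-hand side holds a five-membered ring and carries no formal charges. Two bonds form, C7-C9 and S5-C6. C9-C6 drops to a single bond. C7-N4 is drawn triple on the left and double on the right. The ester group stays on C7, the two methyl groups stay on C9, and the oxygen stays on C6, so in the ring C6 stands between S5 and C9.

Two things are open for a chemist planning this step: the height of the barrier and its place on the path. As a ground rule, energies are given in electronic energy at B3LYP-D3(BJ)/def2-SVP in the gas phase, unless something else is named, and a barrier is counted from the complex of the two partners. Likewise, the charges are IAO charges and the bond orders are of Wiberg's kind, in the IAO basis.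

Start with the gap between C7 and C9 and the gap between S5 and C6. In the calculation, 3% into the stretch of the path in which the bonds change, the electronic energy at B3LYP-D3(BJ)/def2-SVP in the gas phase stands at 13.2 kcal/mol above the complex of the two partners; C7-C9 is 2.59 Å long (bond order 0.06), S5-C6 is 3.03 Å long (0.06).

How high is the barrier to joining C7 to C9 and S5 to C6? The calculation finds a barrier in electronic energy above the complex of the two partners at B3LYP-D3(BJ)/def2-SVP in the gas phase that comes to 17.9 kcal/mol. Beside it stands a barrier in electronic energy above the complex of the two partners at ωB97M-V/def2-TZVP//B3LYP-D3(BJ)/def2-SVP in the gas phase that comes to 19.9 kcal/mol.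

Where along the formation of C7-C9 and S5-C6 does the transition state lie? The transition state comes at 28% of the stretch of the path in which the bonds change. Judged by how far the bond changes have come, the transition state is early. Along the path the bonds change in one stage.

Now look again at the pair C7 and C9 and the pair S5 and C6, the atoms that close the ring. On the computed path, 100% into the stretch of the path in which the bonds change, the electronic energy at B3LYP-D3(BJ)/def2-SVP in the gas phase stands at 26.0 kcal/mol below the complex of the two partners; C7-C9 is 1.55 Å long (bond order 0.95), S5-C6 is 2.05 Å long (0.87). At 100% of that stretch the path is not yet at its end: the energy there lies 8.2 kcal/mol above the minimum at the product end of the path. For the whole step the calculation has a reaction energy in electronic energy between the minima at the two ends of the path at B3LYP-D3(BJ)/def2-SVP in the gas phase that comes to -34.2 kcal/mol. On the same geometries the more reliable ωB97M-V/def2-TZVP gives this step a reaction energy of -47.7 kcal/mol.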